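Student: In `C[CH2:2][O:9][C:8](=O)[O:6]N>>C[CH2:2][O:6]N.O=[C:8]=[O:9]`, which bonds have to be made and broken, and what barrier stands in front of this step?

Tutor: Start with the list of bonds, and take it slowly. C2-O6 has to be made, and C2-O9 and C8-O6 have to be broken, while C8-O9 stays in place and rises to a double bond. What is called its class here: steps of two public data sets, computed anew, whose bonds form, break and change in order between the same elements and in the same pattern as this one's.

Now read the reactant, `C[CH2:2][O:9][C:8](=O)[O:6]N`, from left to right. It is a neutral open-chain molecule with no formal charges. The chain begins with a methyl group on C2, so C2 is the methylene carbon of an ethyl group and carries two hydrogens as well. C2 is bonded to O9, and O9 is bonded to C8. C8 is a carbonyl carbon: besides O9 it bears O6 and a doubly bonded oxygen that carries no label and keeps its double bond throughout. O6 links C8 to a nitrogen, and that nitrogen is an amino group with two hydrogens. So C8 carries an ethoxy group on one side and an aminooxy group on the other. The methyl group, the two hydrogens on C2, the unlabelled carbonyl oxygen and the nitrogen with its hydrogens are spectators: no bond to any of them changes.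

The reacting atoms are C2, O9, C8 and O6, and at the saddle point they form a ring of four atoms. In the products, `C[CH2:2][O:6]N` and `O=[C:8]=[O:9]`, C2 bears O6, which keeps its nitrogen, and this gives ethoxyamine; C8 bears two double bonds to oxygen, one of them to O9, in carbon dioxide.

Counted from the minimum at the reactant end of the path: electronic energies, gas phase, geometries from B3LYP-D3(BJ)/def2-SVP throughout. The barrier of this step: 63.3 kcal/mol at B3LYP/def2-SVP; 62.9 kcal/mol at B3LYP-D3(BJ)/def2-SVP; the move, -0.4 kcal/mol. Among the 112 steps of its class computed alike the median move is -0.7 kcal/mol; between -1.5 kcal/mol and -0.1 kcal/mol lie eight of ten: this step lies inside that span. A next step of this class computed alike: its barrier at B3LYP/def2-SVP plus the class's median, give or take 0.8 kcal/mol, is what to expect at B3LYP-D3(BJ)/def2-SVP: it held in eight of ten or more of these steps. For this step too the sum came within the allowance: 62.6 kcal/mol, 0.3 kcal/mol from its barrier at B3LYP-D3(BJ)/def2-SVP; with nothing added the two barriers lie 0.4 kcal/mol apart; this step is itself among the 112 steps counted.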